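What barrier and what transition state does the step `[CH3:6][OH:7].FC(F)(F)[C:2](c1ccccn1)=[O:3]>>[CH2:6]=[O:7].FC(F)(F)[C@H:2](c1ccccn1)[OH:3]` have? The forecaster could see the structures and the bonds that change; it could see no number of the calculation. The step drawn here, read from left to right, is an uncatalysed transfer of two hydrogens from an alcohol to a carbonyl group. Partner A is `[CH3:6][OH:7]`, which bears H7, C6, O7 and H6, and partner B is `[O:3]=[C:2](c1ccccn1)C(F)(F)F`, which bears C2 and O3.

C6 bears H6 and two further hydrogens and is bonded to O7, which bears H7. C2 bears a trifluoromethyl group and a pyridyl ring and is double-bonded to O3. H6 passes from C6 to C2, and H7 passes from O7 to O3. Bonds H6-C2 and H7-O3 form, while H6-C6 and O7-H7 break. C6-O7 rises to a double bond and C2-O3 drops to a single bond.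

The forecaster reasoned that the trifluoromethyl group and the pyridyl ring would make C2 markedly electrophilic. It thought that the negative charge developing on O3 would be well stabilised. That should make the transfer to C2 easier than for a simple ketone. The forecaster judged that partner A would give up H6 only reluctantly without a metal or base. It assumed that the carbon-hydrogen bond of partner A would be strong. It argued that the constrained cyclic arrangement of two molecules would cost free energy on top of the electronic barrier. The forecaster inferred its figure for the barrier from this balance. The forecaster pictured the transfer of H6 as the main event at the transition state. It expected H6-C6 to be stretched to roughly the midpoint of that transfer. It thought the proton shift between the oxygens would be easier, and it expected O7-H7 to be stretched only moderately. The forecaster concluded that both hydrogens would sit near the midpoints of their paths and that the transition state would be central.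

The geometry comes first. The saddle point of the step carries a single imaginary frequency of 1461i cm-1. Partner A enters with H6-C6 at 1.11 Å at the reactant end of the path. The optimised structure has H6-C6 at 1.35 Å at the transition state, and the forecast of 1.38 Å for H6-C6 came out 0.03 Å too long, which counts as a hit. Turning to the hydroxyl group of partner A, the path opens with O7-H7 at 0.97 Å at the reactant end of the path. The same structure shows O7-H7 at 1.18 Å at the transition state. The forecast of 1.20 Å for O7-H7 came out 0.02 Å too long, which counts as a hit. On the side of partner B the calculation places H6-C2 at 1.34 Å and H7-O3 at 1.20 Å. The path ends with H6-C2 at 1.11 Å at the product end of the path and H7-O3 at 0.98 Å.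

Next comes how far each bond has travelled: the bond orders are of Wiberg's kind, in the IAO basis and the charges are IAO charges, at B3LYP-D3(BJ)/def2-SVP. The bond order of H6-C2 at the transition state, 0.46, and that of H7-O3, 0.43, are about the same. The bond order of H6-C6 at the transition state, 0.46, and that of O7-H7, 0.44, are about the same. The two carbon-oxygen bonds have a bond order of 1.35 for C6-O7 at the transition state and a bond order of 1.30 for C2-O3. On average the four forming and breaking bonds stand at 51% of their change in bond order. The calculation assigns a synchronicity of 0.99 at the transition state. On the look of the transition state, the blind forecast that the transition state would be central holds: this is a central transition state. At the transition state, H6-C2, H7-O3, H6-C6 and O7-H7 are about equally far along. Along the path the bonds change in one stage.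

The charges on the two carbons can be followed along the path. C6 starts the step with a charge of -0.16 e on C6 at the reactant end of the path and reaches a charge of 0.01 e on C6 at the transition state. The other carbon has a charge of 0.32 e on C2 at the reactant end of the path and a charge of 0.19 e on C2 at the transition state. Among the frontier orbitals, the gap from the HOMO of partner A to the LUMO of partner B at B3LYP-D3(BJ)/def2-SVP, 4.6 eV, is smaller than the gap from the HOMO of partner B to the LUMO of partner A at B3LYP-D3(BJ)/def2-SVP, 8.9 eV.

What remains is the energy. The level is ωB97M-V/def2-TZVP//B3LYP-D3(BJ)/def2-SVP in the gas phase and the energies are given in free energy (harmonic, 1 M), unless something else is named; a barrier is counted from the separated molecules. The price of the transition-state shapes comes next: the electronic distortion energy of partner B at B3LYP-D3(BJ)/def2-SVP in the gas phase, 16.0 kcal/mol, is smaller than that of partner A, 46.7 kcal/mol. The two partners in those shapes meet with an electronic interaction energy of -43.1 kcal/mol between the two distorted partners at the transition state at B3LYP-D3(BJ)/def2-SVP in the gas phase. Between the two ends of the step the calculation has a reaction energy in free energy (harmonic, 1 M) between the separate, relaxed molecules of the two sides at ωB97M-V/def2-TZVP//B3LYP-D3(BJ)/def2-SVP in the gas phase that comes to -3.0 kcal/mol. For the climb to the saddle point, the first figure is a barrier in electronic energy above the separated molecules at B3LYP-D3(BJ)/def2-SVP in the gas phase that comes to 19.7 kcal/mol. The quantity asked for at the start is a barrier in free energy (harmonic, 1 M) above the separated molecules at ωB97M-V/def2-TZVP//B3LYP-D3(BJ)/def2-SVP in the gas phase that comes to 35.3 kcal/mol. The blind forecast of 33.0 kcal/mol for the barrier in free energy (harmonic, 1 M) above the separated molecules at ωB97M-V/def2-TZVP//B3LYP-D3(BJ)/def2-SVP in the gas phase came out 2.3 kcal/mol too low.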